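Look at the step as drawn, `Clc1ccc([CH:6]=[N+:5]=[N-:7])cc1.COC(=O)OC[C:8]#[CH:2]>>COC(=O)OC[C:8]1=[CH:2][N:7]=[N:5][C@@H:6]1c1ccc(Cl)cc1`. Which bonds have to change? Two bonds form, C6-C8 and N7-C2, and none of the drawn bonds breaks outright. C6-N5 drops to a single bond, and C8-C2 drops to a double bond. Walk round the atoms and you see C6, N5, N7, C2 and C8 closing a ring of five atoms, with the chlorophenyl ring on C6 and the carbonate side chain on C8. As drawn, from left to right, this step is a 1,3-dipolar cycloaddition of a diazo compound to an alkyne.

How high is the barrier of this step? And when you quote it, which kind of energy do you mean, and from which zero do you count? One saddle point carries several numbers, all of them correct. Let us go through them in turn.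

First, the convention for what comes: unless something else is named, an energy here is an electronic energy at ωB97M-V/def2-TZVP on geometries from B3LYP-D3(BJ)/def2-SVP in the gas phase and a barrier is counted from the separated molecules. Start with the bare electronic energy, and you meet a barrier that comes to 13.5 kcal/mol above the separated molecules, in electronic energy at ωB97M-V/def2-TZVP//B3LYP-D3(BJ)/def2-SVP in the gas phase. What about zero-point energy? There you arrive at a barrier that comes to 14.5 kcal/mol above the separated molecules, in electronic energy with zero-point energy at ωB97M-V/def2-TZVP//B3LYP-D3(BJ)/def2-SVP in the gas phase. And enthalpy? It brings you to a barrier that comes to 14.0 kcal/mol above the separated molecules, in enthalpy at ωB97M-V/def2-TZVP//B3LYP-D3(BJ)/def2-SVP in the gas phase.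

The quantity that enters the rate constant of a step is the gap between the saddle point and the starting point at a given temperature. Take that quantity next, and you find a barrier that comes to 28.0 kcal/mol above the separated molecules, in free energy (harmonic, 1 atm) at ωB97M-V/def2-TZVP//B3LYP-D3(BJ)/def2-SVP in the gas phase. What about the low modes? Treat them after Grimme and you have a barrier that comes to 29.0 kcal/mol above the separated molecules, in free energy (low modes after Grimme, 1 atm) at ωB97M-V/def2-TZVP//B3LYP-D3(BJ)/def2-SVP in the gas phase. And the standard state? Switch it, and the harmonic treatment gives a barrier that comes to 26.1 kcal/mol above the separated molecules, in free energy (harmonic, 1 M) at ωB97M-V/def2-TZVP//B3LYP-D3(BJ)/def2-SVP in the gas phase, while the treatment after Grimme gives a barrier that comes to 27.1 kcal/mol above the separated molecules, in free energy (low modes after Grimme, 1 M) at ωB97M-V/def2-TZVP//B3LYP-D3(BJ)/def2-SVP in the gas phase.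

Now the starting point of the count. Everything so far starts from the separated molecules. Two partners can also start from the complex that they form, the minimum at the reactant end of the path. From that complex you have a barrier that comes to 21.6 kcal/mol above the complex of the two partners, in electronic energy at ωB97M-V/def2-TZVP//B3LYP-D3(BJ)/def2-SVP in the gas phase. In free energy the same zero gives a barrier that comes to 23.6 kcal/mol above the complex of the two partners, in free energy (harmonic, 1 atm) at ωB97M-V/def2-TZVP//B3LYP-D3(BJ)/def2-SVP in the gas phase, and with the low modes after Grimme you have a barrier that comes to 23.2 kcal/mol above the complex of the two partners, in free energy (low modes after Grimme, 1 atm) at ωB97M-V/def2-TZVP//B3LYP-D3(BJ)/def2-SVP in the gas phase.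

How far apart do the two zeros lie on the energies of the geometry method itself? Counted from the complex of the two partners the barrier in electronic energy at B3LYP-D3(BJ)/def2-SVP in the gas phase is 10.7 kcal/mol higher than counted from the separated molecules. The depth of the complex is no sharp number here: in a double-zeta basis close partners borrow each other's basis functions, and that lowers both the complex and the transition state by a few kcal/mol against the separated molecules.

Where, then, does the step lead? The step has a reaction energy that comes to -44.6 kcal/mol between the minima at the two ends of the path, in electronic energy at B3LYP-D3(BJ)/def2-SVP in the gas phase. The path shows a reaction energy that comes to -48.7 kcal/mol between the minima at the two ends of the path, in electronic energy at ωB97M-V/def2-TZVP//B3LYP-D3(BJ)/def2-SVP in the gas phase.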